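Look with me at `[H]/N=[C:5]([C:9](=O)[CH3:6])\[CH:2]=[N:7]/[H]` and read what sits where. C5 is an imine carbon, and it carries two neighbours that matter: the acetyl carbon C9, with its carbonyl oxygen and the methyl carbon C6, and the second imine carbon C2, which is doubly bonded to N7. H6 is one of the hydrogens on C6. The products are `O=[C:9]=[CH2:6]` and `N=[C:5]=[CH:2][NH2:7]`.

Which bonds must change? C6-H6 breaks and N7-H6 forms, so the hydrogen moves from the methyl group to the imine nitrogen. C9-C5 breaks, and that cuts the molecule into its two fragments. C6-C9 rises to a double bond, C5-C2 rises to a double bond, and C2-N7 drops to a single bond. How are the reacting atoms arranged at the saddle point? They form a ring of six atoms: H6, C6, C9, C5, C2 and N7.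

The saddle point and the minima on both sides of it were optimised at B3LYP-D3(BJ)/def2-SVP; the other two levels are single points on those geometries. Now you can ask the questions that stay open. How high is the climb? How many kilocalories does the number move when you change the level?

You need a convention for the energies: what follows is electronic energy at B3LYP-D3(BJ)/def2-SVP in the gas phase wherever nothing else is named, with each barrier counted from the minimum at the reactant end of the path.

Take the shifts one level at a time. For the barrier, set against B3LYP-D3(BJ)/def2-SVP, M06-2X/def2-TZVP//B3LYP-D3(BJ)/def2-SVP raises the barrier, counted from the minimum at the reactant end of the path, by 2.2 kcal/mol, both in electronic energy in the gas phase. Going on to the next level, set against B3LYP-D3(BJ)/def2-SVP, ωB97M-V/def2-TZVP//B3LYP-D3(BJ)/def2-SVP raises the barrier, counted from the minimum at the reactant end of the path, by 4.7 kcal/mol, both in electronic energy in the gas phase.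

And the barriers themselves? In the same order of levels, keeping the structures of the saddle point and of the minima on both sides as B3LYP-D3(BJ)/def2-SVP gave them, the barrier in electronic energy above the minimum at the reactant end of the path in the gas phase is 74.4 kcal/mol at B3LYP-D3(BJ)/def2-SVP, 76.6 kcal/mol at M06-2X/def2-TZVP and 79.1 kcal/mol at ωB97M-V/def2-TZVP.

What about the energy between the two ends of the path? At the geometry's own level the calculation gives a reaction energy in electronic energy between the minima at the two ends of the path at B3LYP-D3(BJ)/def2-SVP in the gas phase that comes to 37.9 kcal/mol. Next comes a reaction energy in electronic energy between the minima at the two ends of the path at M06-2X/def2-TZVP//B3LYP-D3(BJ)/def2-SVP in the gas phase that comes to 34.4 kcal/mol. The third level yields a reaction energy in electronic energy between the minima at the two ends of the path at ωB97M-V/def2-TZVP//B3LYP-D3(BJ)/def2-SVP in the gas phase that comes to 36.6 kcal/mol.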